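In `C[C:5]#[N+:8][N-:9]/[C:10](C)=[C:6](/F)[CH3:2]>>C/[CH:5]=[N:8]/[N:9]=[C:10](/C)[C:6](F)=[CH2:2]`, H2-C5 is the bond to be made and H2-C2 the bond to be broken. The step drawn here, read from left to right, is a [1,6] shift of hydrogen from a methyl group, cis to the dipole on the far carbon of the vinyl group, to the nitrile carbon of an N-vinyl nitrile imine, giving an azine. This shift is one of two rival steps of this nitrile imine, and this calculation does not show it to beat the other, ring closure to a 4H-pyrazole. The reactant is an overall neutral open chain with two formal charges, plus on N8 and minus on N9. C5 bears a methyl group and a triple bond to N8. N9 is bonded to C10, which bears a second methyl group and a double bond to C6. C6 carries fluorine and the methyl group of C2, the source of H2. The product is an azine with no formal charges. C5 now bears the former H2, its methyl group and a double bond to N8, in place of the triple bond of the reactant. C10-N9 rises to a double bond. C6-C10 drops to a single bond. C2-C6 rises to a double bond, and C2 becomes a methylene end. By reaction energy is meant the difference between the reactant and the product, each at its lowest located minimum; the two levels differ in how the energy is computed, not in the structures: the geometries are those of B3LYP-D3(BJ)/def2-SVP; the comparison is of electronic energies in the gas phase. From M06-2X/def2-TZVP to ωB97M-V/def2-TZVP this step's reaction energy goes from -22.2 kcal/mol to -25.8 kcal/mol: a shift of -3.6 kcal/mol. Among the 99 steps counted for this class, the same change of level shifts the reaction energy by -3.7 kcal/mol in the median, by -5.1 kcal/mol to -2.9 kcal/mol in eight of ten; not among those counted, this step lies inside that span. With a further step of this class in hand, the reaction energy at ωB97M-V/def2-TZVP is estimated as the one at M06-2X/def2-TZVP less 3.7 kcal/mol, with a margin of 1.4 kcal/mol, as far as that span reaches from the median; that margin is on the change of level alone. This step by the rule: -22.2 kcal/mol less 3.7 kcal/mol comes to -25.9 kcal/mol, against -25.8 kcal/mol at ωB97M-V/def2-TZVP; the two values lie 0.1 kcal/mol apart, inside the margin; if the 3.7 kcal/mol is left out, the gap comes to 3.6 kcal/mol.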